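Two bonds have to break in `CN(C)C(=O)c1cccc([C:5]2=[CH:10][C:7](=[O:3])[C:9](=[O:2])[O:6]2)c1>>CN(C)C(=O)c1cccc([C:5]([CH:10]=[C:7]=[O:3])=[O:6])c1.[C-:9]#[O+:2]`: O6-C9 and C9-C7. Both belong to C9, the ring carbon that carries O2, so C9 and O2 leave the molecule as carbon monoxide. Nothing has to form between atoms that start apart: all the other changes are changes of order along bonds already drawn.

Start from the reactant. It holds a five-membered ring of C5, C10, C7, C9 and O6, with a carbon-carbon double bond from C5 to C10 and with carbonyl oxygens O3 on C7 and O2 on C9. C5 also carries an aryl ring, and a dimethylamide group stands meta to C5 on that aryl ring. Neither the aryl ring nor the dimethylamide group has a bond that changes, so both go through the step as drawn.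

Now do the bookkeeping atom by atom. O6 starts with two single bonds, to C5 and to C9. With O6-C9 broken, C5 is the one neighbour of O6, and O6-C5 rises to a double bond, the ketone of the product. C5 keeps the aryl ring and C10 and can hold four bonds, so C10-C5 drops to a single bond. C10 still carries its hydrogen and needs a partner for the freed bond. C7 has lost C9 and needs one too, so C7-C10 rises to a double bond. C7-O3 is drawn double on both sides, which makes the chain of C10, C7 and O3 a ketene. At the other end, C9 has lost both ring neighbours, and C9-O2 rises to a triple bond. The five-membered ring is gone, and the product side holds a ketene with the ketone next to it, plus carbon monoxide.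

No structure was relaxed in a solvent: each number there rests on single points at the gas-phase geometries and is set against the gas phase; energies are electronic, at B3LYP-D3(BJ)/def2-SVP, the barrier counted from the minimum at the reactant end of the path; 0.5 kcal/mol or less counts as about the same. The calculation finds a barrier of 28.2 kcal/mol in the gas phase for this ring opening. In the conductor-like model acetonitrile raises the barrier by 3.5 kcal/mol and toluene raises it by 1.9 kcal/mol. In SMD acetonitrile raises the barrier by 4.7 kcal/mol and toluene raises it by 3.0 kcal/mol. The two continuum models part most for acetonitrile: SMD gives a barrier 1.2 kcal/mol higher than the conductor-like model. The charges are IAO charges. The labelled atoms are the ring atoms C5, C10, C7, C9 and O6 with the carbonyl oxygens O2 and O3, and at them O6-C9 and C9-C7 break, O6-C5 and C7-C10 rise to double bonds, C10-C5 drops to a single bond and C9-O2 rises to a triple bond. At the transition state the labelled atoms bear about as much charge, signs aside, as at the reactant end of the path. Take 100 steps computed alike whose labelled atoms bear about as much charge, signs aside, at the transition state: acetonitrile in the conductor-like model lowers the barrier in 46 of them, leaves it about the same in 36 and raises it in 18; this step is among the 18 with the higher barrier; in SMD acetonitrile raises this step's barrier.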